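Which bonds are made and broken in `O=[N+]([O-])c1cccc([C:2](=[O:6])[CH2:5][B:8]2OCCCO2)c1>>O=[N+]([O-])c1cccc([C:2]([O:6][B:8]2OCCCO2)=[CH2:5])c1`, and how high is the barrier of this step?

Start with the two bonds that the drawing marks: B8-O6 forms and B8-C5 breaks. The step drawn here, read from left to right, is a 1,3-shift of boron from carbon to oxygen in an alpha-boryl ketone. Now look at what stands around those atoms in the reactant. C2 is the ketone carbon: it carries the double bond to O6, a single bond to C5 and an aromatic ring. The aromatic ring has a nitro group on the carbon meta to the one that bears C2. The nitro group is drawn with a formal positive charge on nitrogen and a formal negative charge on one oxygen. C5 is a methylene carbon with two hydrogens, and it links C2 to B8. O6 is bonded to C2 alone. Besides C5, B8 bears two oxygen atoms. Boron and these two oxygens belong to a ring closed by a chain of three methylene carbons, and that ring has six members. In the product, O6 joins C2 to B8, and B8 bears three oxygen atoms. C2-O6 drops to a single bond and C5-C2 rises to a double bond. C5 is now a terminal methylene end, bonded to C2 alone among the heavy atoms.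

On geometries from B3LYP-D3(BJ)/def2-SVP throughout: electronic energies in the gas phase, with barriers from the reactant at its lowest located minimum. The barrier of this step: 27.2 kcal/mol at M06-2X/def2-TZVP; 27.6 kcal/mol at ωB97M-V/def2-TZVP; the move, +0.4 kcal/mol. In its class, 88 steps computed alike, the same change comes to +0.5 kcal/mol in the median and to between +0.1 kcal/mol and +1.0 kcal/mol in eight of ten: this step lies inside that span. At +0.5 kcal/mol the class's median move adds little, so the allowance matters most; for a next step computed alike, put the ωB97M-V/def2-TZVP barrier at the M06-2X/def2-TZVP barrier plus the class's median, allowance 0.5 kcal/mol: the sum lay that near in eight of ten or more of the steps counted. Taken as it is, this step's barrier at M06-2X/def2-TZVP misses the one at ωB97M-V/def2-TZVP by 0.4 kcal/mol; once the median is added the distance is 0.1 kcal/mol (the sum: 27.7 kcal/mol): within the allowance. This step is itself among the 88 steps counted.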